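`Br[c:3]1o[cH:6][cH:1][cH:5]1.COC(=O)[C:8](F)=[CH2:2]`

The bonds at issue, C3-C8 and C6-C2, are read off the drawn reaction `Br[c:3]1o[cH:6][cH:1][cH:5]1.COC(=O)[C:8](F)=[CH2:2]>>COC(=O)[C@@:8]1(F)[C@:3]2(Br)O[C@@H:6]([CH:1]=[CH:5]2)[CH2:2]1`. The step drawn here, read from left to right, is a Diels-Alder reaction. The first reactant is a furan, a five-membered ring of one oxygen and the carbons C3, C5, C1 and C6, drawn with double bonds at C3-C5 and C1-C6. Bromine sits on C3, and hydrogen on C6, the other carbon bonded to the ring oxygen. The second reactant is a methyl acrylate with fluorine on C8: this carbon carries the fluorine and the methoxycarbonyl group and is double-bonded to C2, a methylene end. On the product side, C3-C8 is a new bond and C6-C2 is a new bond. C8-C2 drops to a single bond, C3-C5 drops to a single bond, C1-C6 drops to a single bond, and C5-C1 rises to a double bond. Nothing breaks off: every atom of both reactants stands in the product. That product is a bridged bicycle, in which a six-membered carbon ring runs through C3, C8, C2, C6, C1 and C5, and the oxygen bridges C3 and C6. C3 is bonded to bromine, oxygen, C5 and C8; C8 is bonded to fluorine, the methoxycarbonyl group, C3 and C2. The product is drawn as one stereoisomer, with defined configuration at C3, C8 and C6. Electronic energies in the gas phase are used throughout; by reaction energy is meant the difference between the separate, relaxed molecules of the two sides; both levels are run on one set of geometries, from B3LYP-D3(BJ)/def2-SVP. This step's reaction energy reads -11.4 kcal/mol at M06-2X/def2-TZVP and -15.6 kcal/mol at ωB97M-V/def2-TZVP; the shift is -4.2 kcal/mol. Within the class, over 4,069 counted steps, the same change of level shifts the reaction energy by -2.7 kcal/mol in the median, by -4.1 kcal/mol to -1.8 kcal/mol in eight of ten; among those counted, this step lies under that span. Given a further step of the class, its reaction energy at M06-2X/def2-TZVP less 2.7 kcal/mol stands for the one at ωB97M-V/def2-TZVP, with a margin of 1.4 kcal/mol, that span's farthest reach from its median; the margin tells how well the one level can stand in for the other in this class, not how accurate either is. Applied to this step, the rule turns -11.4 kcal/mol into -14.1 kcal/mol (less 2.7 kcal/mol); the calculation at ωB97M-V/def2-TZVP has -15.6 kcal/mol, a gap of 1.5 kcal/mol, outside the margin.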